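What the forecaster could see was the pair of drawn structures, the list of bonds that change, and the level and medium of the calculation; what it could not see was any number. The step is `C=[C:6](/[C:7](N)=[N:4]/C)[CH3:8]>>C=[C:6]=[C:7](N)[N:4](C)[CH3:8]`. In the reactant `C=[C:6](/[C:7](N)=[N:4]/C)[CH3:8]` the methyl carbon C8 is bonded to C6, and C6 is bonded to C7, which bears an amino group and a double bond to N4. In the product `C=[C:6]=[C:7](N)[N:4](C)[CH3:8]` the methyl carbon is bonded to N4. Between the two drawings C8-N4 forms and C8-C6 breaks. C7-C6 rises to a double bond, and C7-N4 drops to a single bond. The four reacting atoms C8, C6, C7 and N4 make up a ring of four at the transition state.

The forecaster reasoned that a saturated carbon shifting between the two termini would have to be partly bonded to both at once. It reasoned that the methyl group could not keep its bonding in phase with both termini, so that the transition state should look like a methyl fragment close to dissociation. A very costly step was therefore expected. The forecaster thought that the amino group on C7 might ease the cost somewhat. The forecaster judged that the product should lie above the reactant, since it would give up the conjugation of the reactant. The forecaster concluded that the transition state should be late, and it expected the new bond to nitrogen to be somewhat shorter there than the fading bond to carbon.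

The geometry of the saddle point comes before the energies. The calculation gives C8-N4 at 2.04 Å and C8-C6 at 2.29 Å at the transition state. For the electronic description a convention is needed: by bond order is meant the Wiberg bond order in the IAO basis, by charge the IAO charge, at B3LYP-D3(BJ)/def2-SVP on the data set's geometries. The calculation then gives a C8-N4 bond order of 0.45 at the transition state and a C8-C6 bond order of 0.46. On how much of its change each bond has made: C8-N4 stands at 44% of its change in bond order, and C8-C6 stands at 55% of its change in bond order. On the pair as a whole: the two forming and breaking bonds have made 49% of their change in bond order on average. The two bonds of the frame show a C7-C6 bond order of 1.16 and a C7-N4 bond order of 1.50. The calculation also gives a synchronicity of 0.88 at the transition state.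

The remaining question is how high the saddle point stands. On the convention for the energies: energies are given in electronic energy at B3LYP-D3/TZVP in the gas phase, unless something else is named, and a barrier is counted from the reactant as the data set optimised it on its own. The RGD1 data set reports no path followed from this saddle point at a DFT level; it assigned the saddle point to this reaction with a trained classifier; the energies, at B3LYP-D3/TZVP, are the set's own, and the bond orders and charges are ours, at B3LYP-D3(BJ)/def2-SVP on the set's geometries. For the forward step the calculation gives a 96.0 kcal/mol barrier in electronic energy at B3LYP-D3/TZVP in the gas phase (above the reactant as the data set optimised it on its own). For the balance between the two sides it gives a reaction energy of 31.8 kcal/mol in electronic energy at B3LYP-D3/TZVP in the gas phase (between the molecules of the two sides, each as the data set optimised it on its own). For the back reaction it gives a reverse barrier of 64.2 kcal/mol in electronic energy at B3LYP-D3/TZVP in the gas phase (above the product as the data set optimised it on its own).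

The verdicts can now be set down item by item. On the forming bond: the blind forecast of 2.00 Å for C8-N4 at the transition state came out 0.04 Å too short, which counts as a hit. On the breaking bond: the forecast of 2.10 Å for C8-C6 came out 0.19 Å too short. On the position of the saddle point: the blind forecast that the transition state would be late does not hold: the saddle point is central. On the barrier: the blind forecast of 62.0 kcal/mol for the barrier in electronic energy at B3LYP-D3/TZVP in the gas phase (above the reactant as the data set optimised it on its own) came out 34.0 kcal/mol too low.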